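Start with the bonds, and read them off the reaction as drawn: `[CH:1]#[N+:8][S-:3].C[C:4](C)=[CH:6]c1ccccc1Cl>>C[C:4]1(C)[S:3][N:8]=[CH:1][C@@H:6]1c1ccccc1Cl`. What has to be made? C1-C6 forms, joining the carbon of the left-hand molecule to the alkene carbon that bears the chlorophenyl group. S3-C4 forms as well, joining sulfur to the alkene carbon with the two methyl groups. What has to be broken? Nothing is drawn as breaking outright, but C6-C4 drops to a single bond, and C1-N8, drawn triple on the left, stands as a double bond on the right. You can now trace C1, N8, S3, C4 and C6 around a five-membered ring in the product. The step drawn here, read from left to right, is a 1,3-dipolar cycloaddition of a nitrile sulfide to an alkene.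

Where do the structures come from? The saddle point and the minima on both sides were optimised at B3LYP-D3(BJ)/def2-SVP in the gas phase, and every other level here is a single point on those geometries. So you have two questions to ask. How high is the barrier at each level? And how far does each of those numbers lie from the one at the geometry's own level?

Energies are given in electronic energy at B3LYP-D3(BJ)/def2-SVP in the gas phase, unless something else is named, and a barrier is counted from the separated molecules. For this saddle point, the calculation gives a barrier in electronic energy above the separated molecules at B3LYP-D3(BJ)/def2-SVP in the gas phase that comes to 4.6 kcal/mol. The first single point brings a barrier in electronic energy above the separated molecules at B3LYP/def2-SVP//B3LYP-D3(BJ)/def2-SVP in the gas phase that comes to 14.4 kcal/mol. Next you meet a barrier in electronic energy above the separated molecules at B3LYP-D3(BJ)/def2-TZVP//B3LYP-D3(BJ)/def2-SVP in the gas phase that comes to 7.5 kcal/mol. The last single point yields a barrier in electronic energy above the separated molecules at ωB97X-D/def2-TZVP//B3LYP-D3(BJ)/def2-SVP in the gas phase that comes to 11.8 kcal/mol.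

What about the two ends of the path, the separate reactants against the product? Here you start from a -45.6 kcal/mol reaction energy in electronic energy between the separate, relaxed molecules of the two sides at B3LYP-D3(BJ)/def2-SVP in the gas phase. Beside it stands a -34.4 kcal/mol reaction energy in electronic energy between the separate, relaxed molecules of the two sides at B3LYP/def2-SVP//B3LYP-D3(BJ)/def2-SVP in the gas phase. Then comes a -41.5 kcal/mol reaction energy in electronic energy between the separate, relaxed molecules of the two sides at B3LYP-D3(BJ)/def2-TZVP//B3LYP-D3(BJ)/def2-SVP in the gas phase. The list closes with a -48.1 kcal/mol reaction energy in electronic energy between the separate, relaxed molecules of the two sides at ωB97X-D/def2-TZVP//B3LYP-D3(BJ)/def2-SVP in the gas phase.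

Now go back to the barriers and set each one against the geometry's own level, in the same order as before. Take the first single point: in electronic energy in the gas phase, the change from B3LYP-D3(BJ)/def2-SVP to B3LYP/def2-SVP//B3LYP-D3(BJ)/def2-SVP raises the barrier, counted from the separated molecules, by 9.7 kcal/mol. On to the second: in electronic energy in the gas phase, the change from B3LYP-D3(BJ)/def2-SVP to B3LYP-D3(BJ)/def2-TZVP//B3LYP-D3(BJ)/def2-SVP raises the barrier, counted from the separated molecules, by 2.9 kcal/mol. And the third? Here, in electronic energy in the gas phase, the change from B3LYP-D3(BJ)/def2-SVP to ωB97X-D/def2-TZVP//B3LYP-D3(BJ)/def2-SVP raises the barrier, counted from the separated molecules, by 7.2 kcal/mol.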